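On the left of `COc1ccccc1[C@H:2](C)[c:7]1[n:6][o:3][c:4](=O)[o:1]1>>COc1ccccc1[C@H:2](C)[N:6]=[C:7]=[O:1].O=[C:4]=[O:3]`, an ortho-methoxyphenyl group, a methyl group and one hydrogen sit on the stereocentre C2, and C2 is joined to C7 of the heterocycle. As drawn, from left to right, this step is a loss of carbon dioxide from a dioxazolone to an isocyanate (the Lossen type). The reactant `COc1ccccc1[C@H:2](C)[c:7]1[n:6][o:3][c:4](=O)[o:1]1` is a single molecule whose heterocycle is a five-membered ring carrying a carbonyl group. Within that ring, C7 bears O1 and N6, N6 is joined to O3, and O3 and O1 both lie on the carbonyl carbon C4. The product side holds two separate molecules: the isocyanate `COc1ccccc1[C@H:2](C)[N:6]=[C:7]=[O:1]` and carbon dioxide `O=[C:4]=[O:3]`. One bond is new on the product side: C2-N6, which links the stereocentre directly to the nitrogen. Three bonds of the reactant are gone. C2-C7 breaks, which detaches the stereocentre from the ring carbon that carried it. N6-O3 breaks, and the ring opens at that point. C4-O1 breaks, which parts the ring atoms into two fragments. N6, C7 and O1 make up the isocyanate unit, with C2 on its nitrogen end, and C7-O1 rises to a double bond. O3 and C4, with the carbonyl oxygen on C4, make up the carbon dioxide, and O3-C4 rises to a double bond. At C2 the drawing places N6 where C7 stands in the reactant, with the same handedness. Both reaction energies are taken between the separate, relaxed molecules of the two sides, the reactant side's energy being taken off the product side's; the class is one in which one molecule becomes two; energies, geometries and harmonic frequencies alike come from B3LYP-D3(BJ)/def2-SVP, gas phase; free energies are for ideal gases at 298.15 K, each species at 1 atm. This step's reaction energy: -40.1 kcal/mol in electronic energy, -53.7 kcal/mol in free energy; the correction is -13.6 kcal/mol. -12.4 kcal/mol is the entropy term by itself: splitting one molecule into two trades vibration for translation and rotation; zero-point energy and thermal enthalpy make up the other -1.2 kcal/mol of the correction. Leaving the class aside and counting all 8,144 computed steps in which one molecule becomes two, none larger than 24 non-hydrogen atoms, the median correction is -15.1 kcal/mol, four in five from -17.1 kcal/mol to -13.3 kcal/mol; where no class is known, take 15.1 kcal/mol off the electronic reaction energy and keep a margin of 2.0 kcal/mol. That margin comes from the steps counted, most of which lose a small molecule, and does not hold for every class: many steps that split a molecule take off about 18 kcal/mol. Counting this class alone, 256 steps give a median correction of -14.1 kcal/mol, four in five between -14.6 kcal/mol and -13.7 kcal/mol; this step lies over that range. The finer rule puts the reaction energy in free energy of a further step of the class at its electronic reaction energy less 14.1 kcal/mol, margin 0.5 kcal/mol, that range's farthest reach from its median; a margin here is on the correction alone, not on the reaction energy's own accuracy. Here the rule by the count of molecules yields -55.2 kcal/mol and the calculation -53.7 kcal/mol: a gap of 1.5 kcal/mol, inside that rule's margin of 2.0 kcal/mol. With the class known, -40.1 kcal/mol less 14.1 kcal/mol comes to -54.2 kcal/mol, which leaves 0.5 kcal/mol to the computed -53.7 kcal/mol, inside the class's margin of 0.5 kcal/mol; of the two the class's rule lands nearer; a step beyond the end of the class's range that lies nearer the median can still lie inside the class's margin, which is that range's longer side.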